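`[H]/N=[CH:9]/[NH:3][C:6](N)=[C:8](C)C`

Two methyl groups sit on C8 and an amino group sits on C6, at the two ends of the carbon-carbon double bond of the reactant in the step `[H]/N=[CH:9]/[NH:3][C:6](N)=[C:8](C)C>>[H]/N=[CH:9]/[C:8](C)(C)/[C:6](N)=[N:3]/[H]`. What is called its class here: steps of two public data sets, computed anew, whose bonds form, break and change in order between the same elements and in the same pattern as this one's. The reactant is an open chain, and neither it nor the product holds a ring as drawn. N3 stands between C6 and C9 and carries one hydrogen. C9 also carries one hydrogen and is double-bonded to an imine nitrogen, which has a hydrogen of its own. C8 carries no hydrogen. The unit made of C9 and its imine nitrogen is attached to N3 in the reactant, and the step transfers that unit from N3 to C8. C8-C9 forms and N3-C9 breaks: one bond forms and one bond breaks. N3-C6 rises to a double bond, and C6-C8 drops to a single bond. No hydrogen changes its atom in this step: N3 keeps its hydrogen, C9 keeps its own, and the imine double bond at C9 stands unchanged on both sides of the arrow. The amino group remains on C6 and both methyl groups remain on C8. At the saddle point, the reacting atoms N3, C6, C8 and C9 form a ring of four atoms. New in the product is a carbon atom, C8, that bears four carbon neighbours: its two methyl groups, C6 and C9. C6 now bears the amino group and a double bond to N3, and N3 bears its hydrogen and no bond to C9.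

Counted from the minimum at the reactant end of the path: electronic energies, gas phase, geometries from B3LYP-D3(BJ)/def2-SVP throughout. At B3LYP/def2-SVP this step's barrier is 53.2 kcal/mol, at B3LYP-D3(BJ)/def2-SVP 52.7 kcal/mol: a move by -0.5 kcal/mol. The 196 steps of its class computed alike show -0.1 kcal/mol in the median for that change, eight of ten between -1.3 kcal/mol and +0.7 kcal/mol: this step lies inside that span. Between B3LYP/def2-SVP and B3LYP-D3(BJ)/def2-SVP the class's median move is small, -0.1 kcal/mol: on a next step of this class computed alike it is the allowance that counts: 1.2 kcal/mol around the barrier at B3LYP/def2-SVP with the median added, as in eight of ten or more of these steps. This step's own sum, 53.1 kcal/mol, misses its barrier at B3LYP-D3(BJ)/def2-SVP by 0.4 kcal/mol: within the allowance; without the median added the miss is 0.5 kcal/mol; this step is itself among the 196 steps counted.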